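What sits around the reacting atoms? In `c1coc(/[CH:5]=[CH:7]\[O:4][CH2:9][CH:8]=[CH2:6])c1` the oxygen O4 links a vinyl unit, C7 and C5, to an allyl unit, C9, C8 and C6. C5 carries a furan ring, and C6 is the free methylene end of the allyl unit.

Which bonds must change to reach `c1coc([C@@H:5]([CH2:6][CH:8]=[CH2:9])[CH:7]=[O:4])c1`? C5-C6 forms and O4-C9 breaks. C7-O4 rises to a double bond, giving an aldehyde, and C9-C8 rises to a double bond. C5-C7 drops to a single bond, and C8-C6 drops to a single bond. At the transition state the reacting atoms form a ring of six atoms in a boat shape.

How high would one place the barrier from the structures alone? The forecaster reasoned from the chair path of an unsubstituted allyl vinyl ether as a baseline. It reasoned that the furan ring on C5 should stabilise radical-like character growing at that carbon, which should bring the barrier down. The forecaster thought that the boat shape should cost extra through eclipsing and poorer overlap, so the barrier was expected to end above the baseline.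

And the reaction energy? The forecaster argued that the strong new carbonyl group should make the step clearly exothermic. It reasoned that the lost conjugation between furan ring and enol double bond should trim the release somewhat.

For the energies a convention is needed: the level is ωB97M-V/def2-TZVP//B3LYP-D3(BJ)/def2-SVP in the gas phase and the energies are given in electronic energy, unless something else is named; a barrier is counted from the reactant at its lowest located minimum.

In the calculation the boat saddle point has a barrier of 35.5 kcal/mol in electronic energy above the reactant at its lowest located minimum at ωB97M-V/def2-TZVP//B3LYP-D3(BJ)/def2-SVP in the gas phase. On the height of the climb, the blind forecast of 30.5 kcal/mol for the barrier in electronic energy above the reactant at its lowest located minimum at ωB97M-V/def2-TZVP//B3LYP-D3(BJ)/def2-SVP in the gas phase came out 5.0 kcal/mol too low.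

The blind forecast of -15.5 kcal/mol for the reaction energy in electronic energy between the separate, relaxed molecules of the two sides at ωB97M-V/def2-TZVP//B3LYP-D3(BJ)/def2-SVP in the gas phase came out 0.8 kcal/mol too low, which counts as a hit.

What do other levels make of the same geometries? Set side by side, the barrier in electronic energy above the reactant at its lowest located minimum in the gas phase, always with the saddle point and the minima on both sides as optimised at B3LYP-D3(BJ)/def2-SVP, comes to 27.8 kcal/mol at B3LYP-D3(BJ)/def2-SVP, 25.8 kcal/mol at B3LYP-D3(BJ)/6-31G(d), 36.5 kcal/mol at M06-2X/def2-TZVP, 34.7 kcal/mol at ωB97X-D/def2-TZVP and 35.5 kcal/mol at ωB97M-V/def2-TZVP.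

Measured against the geometry's own level, going from B3LYP-D3(BJ)/def2-SVP to B3LYP-D3(BJ)/6-31G(d)//B3LYP-D3(BJ)/def2-SVP, in electronic energy in the gas phase, lowers the barrier, counted from the reactant at its lowest located minimum, by 2.0 kcal/mol. With another functional, going from B3LYP-D3(BJ)/def2-SVP to M06-2X/def2-TZVP//B3LYP-D3(BJ)/def2-SVP, in electronic energy in the gas phase, raises the barrier, counted from the reactant at its lowest located minimum, by 8.7 kcal/mol. Likewise, going from B3LYP-D3(BJ)/def2-SVP to ωB97X-D/def2-TZVP//B3LYP-D3(BJ)/def2-SVP, in electronic energy in the gas phase, raises the barrier, counted from the reactant at its lowest located minimum, by 6.9 kcal/mol.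

What does a surrounding medium do? For toluene, going from the gas phase to a conductor-like polarizable continuum model of toluene at B3LYP-D3(BJ)/def2-SVP, in electronic energy, moves the barrier, counted from the reactant at its lowest located minimum, by 0.1 kcal/mol, which counts as about the same, and going from the gas phase to the SMD (solvation model based on density) continuum model of toluene at B3LYP-D3(BJ)/def2-SVP, in electronic energy, moves the barrier, counted from the reactant at its lowest located minimum, by 0.1 kcal/mol, which counts as about the same. For acetonitrile, going from the gas phase to a conductor-like polarizable continuum model of acetonitrile at B3LYP-D3(BJ)/def2-SVP, in electronic energy, moves the barrier, counted from the reactant at its lowest located minimum, by 0.0 kcal/mol, which counts as about the same, and going from the gas phase to the SMD (solvation model based on density) continuum model of acetonitrile at B3LYP-D3(BJ)/def2-SVP, in electronic energy, moves the barrier, counted from the reactant at its lowest located minimum, by 0.6 kcal/mol, which counts as about the same.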